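`N#CC[C:9](CC#N)=[S+:4][O-:5].CC(=O)[C:8]#[CH:6]`

The ring of five atoms at the saddle point, C9, S4, O5, C8 and C6, holds every bond that changes in `N#CC[C:9](CC#N)=[S+:4][O-:5].CC(=O)[C:8]#[CH:6]>>CC(=O)[C:8]1=[CH:6][C:9](CC#N)(CC#N)[S:4][O:5]1`. On the left stand two partners. In the one, C9 carries two cyanomethyl groups and a double bond to S4, and S4 carries O5; as drawn, S4 bears a formal positive charge and O5 a formal negative charge. The atoms C9, S4 and O5 thus make an open chain of three. In the other partner, C8 and C6 are joined by a triple bond; C8 carries an acetyl group and C6 carries the terminal hydrogen. Reading the labels across the arrow, C9 meets C6 and O5 meets C8. That pairing places the acetyl-bearing carbon next to oxygen in the product, and the hydrogen-bearing carbon next to the carbon with the two cyanomethyl groups.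

Two bonds form in this step: C9-C6 and O5-C8. C9-S4 drops to a single bond, and C6-C8 is drawn triple on the left and double on the right. S4-O5 is drawn as a single bond on both sides. No atom leaves: every atom of the two partners stands in the product. The formal charges on S4 and O5 are absent from the drawn product. C9 is there a ring carbon with four single bonds: to S4, to C6 and to the two cyanomethyl groups. The product ring, counted as drawn, has five members and one double bond, between C6 and C8, and the acetyl group stands on C8 outside the ring. The cyano groups stay untouched. How high is the barrier of this one step?

Each number in a solvent rests on single points at the gas-phase geometries, in electronic energy at B3LYP-D3(BJ)/def2-SVP, and is set against the gas phase; the barrier is counted from the complex of the two partners; up to 0.5 kcal/mol counts as about the same. The calculation finds a barrier of 17.7 kcal/mol in the gas phase. Acetonitrile lowers the barrier by 0.3 kcal/mol in the conductor-like model and lowers it by 0.5 kcal/mol in SMD: both count as about the same as in the gas phase. Toluene leaves the barrier unchanged to the tenth of a kcal/mol in the conductor-like model and lowers it by 0.2 kcal/mol in SMD: both count as about the same as in the gas phase. Acetonitrile and toluene leave the barrier about where the other does, 0.3 kcal/mol apart, both in the conductor-like model. The charges are IAO charges. The labelled atoms are C9, S4 and O5 of the sulfur-bearing partner and C8 and C6 of the triple bond; C9-C6 and O5-C8 form at them, C9-S4 drops to a single bond, and C6-C8 is drawn double in the product. The labelled atoms bear 0.38 e less charge, whatever its sign, at the transition state than at the reactant end of the path. Of every 100 steps computed alike whose labelled atoms bear over 0.10 e less charge, signs aside, at the transition state, acetonitrile in the conductor-like model lowers the barrier in 31, leaves it about the same in 36 and raises it in 33: this step is one of the 36 with about the same barrier; in SMD acetonitrile leaves this step's barrier about the same. B3LYP-D3(BJ)/def2-SVP puts this step's gas-phase barrier too low: on the same geometries ωB97M-V/def2-TZVP gives 25.5 kcal/mol.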